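The place to start is the groups on the reacting atoms in `CC(=O)[N-:9][N+:3](C)=[CH2:7].CC(=O)N[CH:2]=[CH2:1]>>CC(=O)N[C@H:2]1[N:9](C(C)=O)[N:3](C)[CH2:7][CH2:1]1`. As drawn, from left to right, this step is a 1,3-dipolar cycloaddition of an azomethine imine to an alkene. In the dipole `[CH2:7]=[N+:3](C)[N-:9]C(C)=O`, N9 carries the negative charge and an acetyl group, its neighbour N3 carries the positive charge and a methyl group, and C7 is a methylene end, double-bonded to N3. In the alkene `[CH2:1]=[CH:2]NC(C)=O`, C2 carries one hydrogen and the acetamido group, attached through that group's nitrogen, while C1 is a methylene end. Two bonds form: C7-C1 joins the two methylene ends, and N9-C2 joins the acetyl-bearing nitrogen to the carbon with the acetamido group. C7-N3 drops to a single bond, C1-C2 drops to a single bond, and the formal charges on N3 and N9 are gone. The product `CC(=O)N[C@@H:2]1[CH2:1][CH2:7][N:3](C)[N:9]1C(C)=O` has a new five-membered ring with N9 and N3 side by side, and C2 in that ring is a stereocentre bearing the acetamido group. The geometries come from B3LYP-D3(BJ)/def2-SVP; the barriers, electronic energies in the gas phase, count from the separated molecules. This step's numbers are for its endo transition state. Between B3LYP-D3(BJ)/def2-SVP and B3LYP-D3(BJ)/def2-TZVP this step's barrier moves by +5.0 kcal/mol: from 5.3 kcal/mol to 10.3 kcal/mol. That move has a median of +4.9 kcal/mol in its class (339 steps computed alike) and runs from +3.8 kcal/mol to +6.1 kcal/mol in eight of ten: this step lies inside that span. For a next step of this class computed alike, add the class's median to its barrier at B3LYP-D3(BJ)/def2-SVP and allow 1.2 kcal/mol either way for the barrier at B3LYP-D3(BJ)/def2-TZVP: no fewer than eight of ten counted steps lay within the allowance. The bare distance between this step's two barriers is 5.0 kcal/mol; the median puts the sum at 10.2 kcal/mol, a distance of 0.1 kcal/mol: within the allowance. This step is itself among the 339 steps counted.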